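What does this ring do when it comes apart, and what number goes with its barrier?

Start with the groups in the drawing, `CC(C)[C@:9]1(C)[O:4][O:6][O:5][CH2:7]1>>[O:5]=[CH2:7].CC(C)/[C:9](C)=[O+:4]/[O-:6]`: C9 carries a methyl group and an isopropyl group, and C7 is a methylene end with two hydrogens. As drawn, from left to right, this step is a cycloreversion of a primary ozonide to a carbonyl oxide and a carbonyl compound. The reactant is a ring of five atoms, with C9 and C7 bonded to each other and the three oxygens O4, O6 and O5 in a chain between them. C9 is a stereocentre in this ring. Two ring bonds break: C9-C7 and O6-O5. C7 leaves with O5 as formaldehyde, and O5-C7 rises to a double bond. The other fragment, C9 with O4 and O6, is the carbonyl oxide, and C9-O4 rises to a double bond. There O4 bears a formal positive charge and O6 a formal negative charge.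

The level is B3LYP-D3(BJ)/def2-SVP throughout, and the kind of energy is electronic; each barrier stands above the reactant at its lowest located minimum; no structure was relaxed in a solvent model: each such model acts on the gas-phase geometries as they are. From the gas phase to a conductor-like polarizable continuum model of toluene this step's barrier goes from 15.1 kcal/mol to 13.5 kcal/mol; the shift with the change of medium is -1.6 kcal/mol. Among the steps counted for the class, 32 in all, the shift of the barrier has -1.6 kcal/mol as its median and -1.8 kcal/mol to -1.2 kcal/mol as the span of eight in ten; this step, itself counted, lies within that span. As for a further step of this class, take 1.6 kcal/mol off the value in the gas phase, and the result estimates that step's barrier in the conductor-like model of toluene; the margin that goes with the estimate is 0.4 kcal/mol, the farthest that the span runs from its median; the margin is on the shift alone, not on how true the continuum model is. For the step at hand, 15.1 kcal/mol less 1.6 kcal/mol gives 13.5 kcal/mol, the very value computed in the conductor-like model of toluene, to the tenth; without the 1.6 kcal/mol of the rule the gap is 1.6 kcal/mol.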